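`CN(C)/[CH:8]=[CH:3]/COC/[CH:6]=[CH:7]/[CH:9]=[CH2:4]`

The bonds to be made are C4-C8 and C6-C3; no bond has to be broken outright, and the reaction is drawn as `CN(C)/[CH:8]=[CH:3]/COC/[CH:6]=[CH:7]/[CH:9]=[CH2:4]>>CN(C)[C@@H:8]1[CH2:4][CH:9]=[CH:7][C@@H:6]2COC[C@H:3]21`. As drawn, from left to right, this step is an intramolecular Diels-Alder reaction.

What does the single reactant hold? It is an open chain with a conjugated diene at one end and a carbon-carbon double bond bearing an amino group at the other. In the diene, the terminal methylene C4 is double-bonded to C9, C9 is singly bonded to C7, and C7 is double-bonded to C6. At the far end of the chain, C3 is double-bonded to C8. A tether links C3 to C6: a methylene group on each of them, with the two methylene groups joined through an ether oxygen, so three atoms separate C3 from C6.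

What sits at the reacting atoms? C8 carries the dimethylamino group and one hydrogen. C3 and C6 each carry one hydrogen and one methylene group of the tether. C4 carries two hydrogens, while C7 and C9 carry one hydrogen each and no other group.

Which bonds change their order? C4-C9, C7-C6 and C8-C3 each drop to a single bond, and C9-C7 rises to a double bond.

What is new in the product? A six-membered carbocycle now runs through C8, C4, C9, C7, C6 and C3, and its one double bond is C9-C7. The new C6-C3 bond also closes a five-membered ring containing the ether oxygen, fused to the carbocycle along that bond. C3, C6 and C8 are drawn as stereocentres, and C8 keeps the dimethylamino group.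

Both barriers are electronic energies in the gas phase, counted from the reactant at its lowest located minimum, on geometries from B3LYP-D3(BJ)/def2-SVP. The barrier of this step: 26.5 kcal/mol at B3LYP-D3(BJ)/def2-SVP; 32.0 kcal/mol at ωB97M-V/def2-TZVP; the move, +5.5 kcal/mol. Over 329 steps of the class, computed alike, that change has a median of +5.0 kcal/mol; its middle eight tenths run from +4.1 kcal/mol to +6.1 kcal/mol: this step lies inside that span. Add the class's median to a barrier at B3LYP-D3(BJ)/def2-SVP: in eight of ten or more of these steps the sum lay within 1.1 kcal/mol of the barrier at ωB97M-V/def2-TZVP; on a next step of the class allow for as much. This step's own sum, 31.5 kcal/mol, misses its barrier at ωB97M-V/def2-TZVP by 0.5 kcal/mol: within the allowance.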